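`C[S@+:5]([CH2-:2])[CH2:4][CH2:9]c1ccoc1`

Sulfur S5 holds the positive charge and carries three carbons: a methyl group, the ylide carbon C2 with the negative charge, and the methylene carbon C4. C2 has two hydrogens of its own. Next along the chain from C4 comes C9, which bears a furan ring and two hydrogens, one of them H9. The furan ring stands on C9 and on no other reacting atom, and its oxygen is bonded to none of them. The chain from the ylide carbon runs C2, S5, C4, C9, with H9 on C9.

The step as drawn is `C[S@+:5]([CH2-:2])[CH2:4][CH2:9]c1ccoc1>>C[S:5][CH3:2].c1cc([CH:9]=[CH2:4])co1`.

As drawn, from left to right, this step is an alpha',beta elimination of a free sulfonium ylide over five centres, the ylide carbon taking the beta hydrogen, giving an alkene and a sulfide.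

Read from the drawing, H9 passes from C9 to C2, so H9-C2 forms and H9-C9 breaks. C4-S5 breaks as well, and S5 leaves with its methyl group and with C2, now a second methyl group, as the sulfide. C9-C4 rises to a double bond, and that alkene stays on the furan ring. One bond forms and two break, all on the chain of atoms named above. The formal charges on S5 and C2 are gone on the product side. The drawing leaves open how the bonds move against one another and where on the way the top of the climb comes.

The bond orders are of Wiberg's kind, in the IAO basis and the charges are IAO charges. What follows is electronic energy at B3LYP-D3(BJ)/def2-SVP in the gas phase wherever nothing else is named, with each barrier counted from the minimum at the reactant end of the path.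

Do H9-C9 and H9-C2 change one after the other, or as a pair? Along the path H9-C9 and H9-C2 change together. And H9-C9 beside C4-S5, the bond to the sulfur? Along the path H9-C9 and C4-S5 change together. The path runs in one stage.

Now to the distances around H9, on C2 and on C9, and to C4-S5: at 25% of the stretch of the path in which the bonds change the electronic energy at B3LYP-D3(BJ)/def2-SVP in the gas phase is 8.0 kcal/mol above the minimum at the reactant end of the path, with H9-C2 at 1.94 Å (bond order 0.13), H9-C9 at 1.14 Å (0.79), C4-S5 at 2.15 Å (0.58).

Where does the transition state lie? The transition state comes at 40% of the stretch of the path in which the bonds change. The calculation has a barrier in electronic energy above the minimum at the reactant end of the path at B3LYP-D3(BJ)/def2-SVP in the gas phase that comes to 10.2 kcal/mol. Beside it stands a barrier in electronic energy above the minimum at the reactant end of the path at ωB97M-V/def2-TZVP//B3LYP-D3(BJ)/def2-SVP in the gas phase that comes to 17.8 kcal/mol.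

At the transition state, has H9-C9 or H9-C2 come further? At the transition state, H9-C9 and H9-C2 are about equally far along. How far have the bond changes come at that point as a whole? Judged by how far the bond changes have come at the transition state, 33% on average (under 40% early, over 60% late), the transition state is early; the per cent of the stretch says where it lies on the way, which is another measure.

Look again at H9-C2, H9-C9 and C4-S5: at 97% of the stretch of the path in which the bonds change the electronic energy at B3LYP-D3(BJ)/def2-SVP in the gas phase is 27.8 kcal/mol below the minimum at the reactant end of the path, with H9-C2 at 1.10 Å (bond order 0.93), H9-C9 at 2.19 Å (0.03), C4-S5 at 2.69 Å (0.09). At 97% of that stretch the path is not yet at its end: the energy there lies 12.0 kcal/mol above the minimum at the product end of the path. The step as a whole carries a reaction energy in electronic energy between the minima at the two ends of the path at B3LYP-D3(BJ)/def2-SVP in the gas phase that comes to -39.8 kcal/mol.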